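`[H]/N=[C:3](/[C:5](C)=O)[CH:7]=[C:1](C)C`

Making C5-C1 and breaking C5-C3 in `[H]/N=[C:3](/[C:5](C)=O)[CH:7]=[C:1](C)C>>C[C:5](=O)[C:1](C)(C)[CH:7]=[C:3]=N`: what does this step change at each labelled atom, and what correction and margin go with its barrier? A class here gathers steps in which the same bonds change; in this step a carbon-carbon bond forms, a carbon-carbon bond breaks, a carbon-carbon single bond becomes a double bond and a carbon-carbon double bond becomes a single bond; its fellow members are steps that start from one molecule, from two public data sets, recomputed here. The sorting looks at the changing bonds and at which of them share an atom, at nothing beyond in the molecule; the members hold up to 10 non-hydrogen atoms.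

The reactant is one open-chain molecule. Its centre is C3, an imine carbon: a double bond joins it to a nitrogen that bears one hydrogen, and single bonds join it to C5 and to C7. C5 is the carbonyl carbon of an acetyl group, holding a methyl group and a double bond to oxygen besides its bond to C3. C7 bears one hydrogen and stands in a double bond to C1, and C1 carries two methyl groups. C1 lies two bonds from C3 along the chain, through C7. In the step, C5-C3 breaks and C5-C1 forms, while C1-C7 drops to a single bond and C3-C7 rises to a double bond. At the saddle point the reacting atoms C5, C3, C7 and C1 form a ring of four atoms. The product is a ketenimine: C1 is now a quaternary carbon bearing the acetyl group, and C3 has two neighbours, C7 and nitrogen, each joined to it by a double bond.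

The two barriers told here count from the minimum at the reactant end of the path; in this class one molecule passes through the saddle point; all at B3LYP-D3(BJ)/def2-SVP, geometries and harmonic frequencies too, as an ideal gas at 298.15 K and 1 atm. Zero-point energy, thermal enthalpy and entropy all change on the way up; the first two changes, and minus the temperature times the third, make the electronic barrier a free energy of activation. The electronic barrier of this step, 78.1 kcal/mol, becomes 76.6 kcal/mol in free energy: the correction amounts to -1.5 kcal/mol. Over 812 counted steps of the class: a median correction of -2.1 kcal/mol, -3.8 kcal/mol to -0.1 kcal/mol for four in five; this step's correction lies inside that range. To estimate a further step of this class, take 2.1 kcal/mol off its electronic barrier and expect to be within 2.0 kcal/mol, as for at least four in five counted steps. What the median correction gives here, 76.0 kcal/mol, misses the computed 76.6 kcal/mol by 0.6 kcal/mol: inside the margin.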